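Groups first, straight off the drawing: `CC[C:1]1=[C:7](Cl)[CH2:2][O:6][C:5](=O)[CH2:9]1>>CC[C:1]([C:7](Cl)=[CH2:2])=[CH2:9].O=[C:5]=[O:6]`. An ethyl group sits on C1 and a chlorine on C7, and these two carbons share the ring double bond. C2 is a methylene carbon between C7 and O6, C9 a methylene carbon between C1 and C5. C5 is the ester carbon: it carries the carbonyl oxygen and is bonded to O6 and C9. The molecule is a single six-membered ring with one oxygen among its ring atoms. When it comes apart, C9-C5 breaks and C2-O6 breaks, the ring opens, and C5 leaves with both its oxygens as carbon dioxide, in which O6-C5 rises to a double bond. On the remaining carbon chain, C9-C1 rises to a double bond, C7-C2 rises to a double bond, and C1-C7 drops to a single bond. C9 and C2 now stand as the two methylene ends of an open-chain diene.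

As drawn, this reaction is a retro-hetero-Diels-Alder loss of carbon dioxide from a 3,6-dihydro-2-pyranone to a diene; a card (the numbers of one class's reactions, counted together) of that class is counted over 45 such reactions that we have computed ourselves; they all start from a 3,6-dihydro-2-pyranone with groups at positions 4 and 5, neither of them an aryl or hetaryl group; each holds 9 to 12 non-hydrogen atoms in all. At ωB97M-V/def2-TZVP//B3LYP-D3(BJ)/def2-SVP in the gas phase, all energies are electronic; a barrier counts from the minimum at the reactant end of the path. With 45.3 kcal/mol as their median, eight of ten of the card's barriers fall between 36.4 kcal/mol and 50.5 kcal/mol. As an estimate for a member left out, the median of the others has a mean absolute error of 3.3 kcal/mol; for 58% of the members it lies within two kcal/mol. For this reaction, left out of the count, the card says 45.3 kcal/mol. This reaction's own calculation finds a barrier of 45.3 kcal/mol. Against the card's middle eight tenths this barrier lies inside the span. Estimate and calculation agree to the tenth, where the card's mean error is 3.3 kcal/mol. At the saddle point, C9-C5 measures 1.69 Å to 1.80 Å in eight of ten of the card's reactions, 1.75 Å by the card's estimate and 1.75 Å in the calculation; C2-O6 measures 2.14 Å to 2.22 Å in eight of ten of the card's reactions, 2.18 Å by the card's estimate and 2.20 Å in the calculation.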